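`CO/[CH:1]=[CH:2]\[CH:9]=[CH2:3].FC[CH:6]=[O:7]`

One group changes between our two structures, and it sits on C1: the methoxy member starts from the diene `CO/[CH:1]=[CH:2]\[CH:9]=[CH2:3]`, the chloro member from the diene `Cl/[CH:1]=[CH:2]\[CH:9]=[CH2:3]`, and both meet the aldehyde `FC[CH:6]=[O:7]`. Let us write the whole methoxy reaction on the board: `CO/[CH:1]=[CH:2]\[CH:9]=[CH2:3].FC[CH:6]=[O:7]>>CO[C@@H:1]1[CH:2]=[CH:9][CH2:3][O:7][C@H:6]1CF`. The chloro member ends at `FC[C@@H:6]1[C@@H:1](Cl)[CH:2]=[CH:9][CH2:3][O:7]1`.

We read the drawing slowly. Two bonds form, C1-C6 and C3-O7, and a six-membered ring closes. C3 is the methylene end of the diene, O7 is the aldehyde oxygen, and C6 carries the fluoromethyl group in both members. Along the way C1-C2 drops to a single bond, C9-C3 drops to a single bond, C6-O7 drops to a single bond, and C2-C9 rises to a double bond. The varied group therefore stands directly on an atom that takes on a new bond, and it stays on that atom in the ring.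

What does this one exchange do to the barrier? Does the new bond at C1 respond, and what about the new bond at the other end of the diene? Where does each reaction end?

We begin with the energy convention: here the level is ωB97M-V/def2-TZVP//B3LYP-D3(BJ)/def2-SVP in the gas phase, energies are told in electronic energy and a barrier is measured from the separated molecules, save where something else is named. In the calculation, from the methoxy member to the chloro member the barrier in electronic energy above the separated molecules at ωB97M-V/def2-TZVP//B3LYP-D3(BJ)/def2-SVP in the gas phase goes up by 1.3 kcal/mol, from 26.5 kcal/mol to 27.8 kcal/mol.

Now we put the two transition states side by side. For the quantities we read there, the charges are IAO charges and the bond orders are of Wiberg's kind, in the IAO basis, at B3LYP-D3(BJ)/def2-SVP. In each member the reacting atoms form a ring of six atoms, and the shape is endo.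

The group sits on C1. The bond to ask about next is C1-C6. In the optimised structures, C1-C6 at the transition state of the chloro member, 2.07 Å, is longer than that bond at the transition state of the methoxy member, 2.02 Å.

Then we turn to the other new bond and to its two atoms. Here the two members are about the same in the C3-O7 distance, the charge on C3 and the charge on O7, all at the transition state.

Back at C1, what charge does the carbon bearing the group carry? We find that the charge on C1 at the transition state of the chloro member, -0.16 e, is more negative than that at the transition state of the methoxy member, 0.05 e. Across the new bond, the methoxy member has C6 with a charge of 0.13 e at the transition state of the methoxy member, and the chloro member has C6 with a charge of 0.15 e at the transition state of the chloro member.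

Where along the path does each saddle point sit? For this pair, the transition state is central in both members.

Where does each step end, once the ring is closed? At the end of the path, the reaction energy in electronic energy between the separate, relaxed molecules of the two sides at ωB97M-V/def2-TZVP//B3LYP-D3(BJ)/def2-SVP in the gas phase for the methoxy member, -26.7 kcal/mol, is higher than that for the chloro member, -29.6 kcal/mol.

We end on the two barriers again: the barrier in electronic energy above the separated molecules at B3LYP-D3(BJ)/def2-SVP in the gas phase for the methoxy member, 20.6 kcal/mol, and that for the chloro member, 21.3 kcal/mol, are about the same.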